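`C#[C:2][NH:5][CH:7]=[O:3]`

Which bonds have to be made and broken among C2, O3 and N5 when you look at `C#[C:2][NH:5][CH:7]=[O:3]>>[H]/[N:5]=[CH:7]/[O:3][C:2]#C`? A class here gathers steps in which the same bonds change; in this step a carbon-oxygen bond forms, a carbon-nitrogen bond breaks, a carbon-nitrogen single bond becomes a double bond and a carbon-oxygen double bond becomes a single bond; its fellow members are steps that start from one molecule, from two public data sets, recomputed here. For the class it counts which bonds change and which of them share an atom, nothing else in the molecule; no member has more than 10 non-hydrogen atoms. Start with the reactant, a formamide. C7 carries one hydrogen and a double bond to O3, and its third bond goes to N5. N5 bears one hydrogen and the ethynyl group, attached through C2. C2 is the inner carbon of the carbon-carbon triple bond; the outer carbon has no label and ends the chain with its own hydrogen. What happens to that ethynyl group, then? You can read the answer from the two sides of the arrow: N5-C2 breaks and C2-O3 forms, so the group leaves nitrogen and ends up on oxygen, at the other end of the chain N5, C7, O3. And what about the bonds between those three atoms? N5-C7 rises to a double bond, and C7-O3 drops to a single bond. How many atoms take part at the saddle point? Four, C2, N5, C7 and O3, and they form a ring of four atoms. What is new in the product? You now have an imine unit, with N5 bearing a hydrogen and doubly bonded to C7, and an ethynyl group on O3, which links C7 to C2. Counted from the minimum at the reactant end of the path: electronic energies, gas phase, geometries from B3LYP-D3(BJ)/def2-SVP throughout. Between B3LYP/def2-SVP and B3LYP-D3(BJ)/def2-SVP this step's barrier moves by +0.1 kcal/mol: from 68.0 kcal/mol to 68.1 kcal/mol. Its class, 122 steps computed alike, has a median of +0.3 kcal/mol for that change, with eight of ten from -0.5 kcal/mol to +1.0 kcal/mol: this step lies inside that span. A small median move, +0.3 kcal/mol: the allowance is what to mind; what carries over to a next step computed alike is the barrier at B3LYP/def2-SVP plus the class's median, with an allowance of 0.8 kcal/mol, as an estimate of the barrier at B3LYP-D3(BJ)/def2-SVP: eight of ten or more of the counted steps lay inside. With nothing added this step's barriers at B3LYP/def2-SVP and at B3LYP-D3(BJ)/def2-SVP lie 0.1 kcal/mol apart; with the median added the sum reads 68.3 kcal/mol and misses by 0.2 kcal/mol: within the allowance; here the barrier at B3LYP/def2-SVP taken as it is lies nearer than the sum. This step is one of the 122 steps counted.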